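Two new bonds have to be made in `C/[N+:9]([CH2-:4])=[CH:3]/C#N.Br[C:7]#[CH:2]>>C[N:9]1[CH2:4][C:7](Br)=[CH:2][C@H:3]1C#N`: C3-C2 and C4-C7. No bond has to break outright. C2-C7 is drawn as a triple bond on the left and as a double bond on the right, so those two carbons stay joined.

Take the left-hand partner to begin with. `[CH2-:4]/[N+:9](C)=[CH:3]\C#N` is an azomethine ylide: N9 carries a methyl group and a formal positive charge, C4 is a methylene end with a formal negative charge, and N9 is drawn with a double bond to C3, which carries one hydrogen and the cyano group. C4, N9 and C3 make a chain of three atoms with a carbon at each end, and those two end carbons are the ones that take up the new bonds. The other partner, `[CH:2]#[C:7]Br`, brings two carbons: C7 carries the bromine and C2 carries the one hydrogen. Each alkyne carbon therefore meets one end of the ylide: C4 joins C7, and C3 joins C2.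

Now count the ring in `CN1CC(Br)=C[C@H]1C#N`: the nitrogen, the methylene carbon, the carbon with bromine, the alkene carbon with hydrogen and the carbon with the cyano group make a five-membered ring. The nitrogen is drawn there with three single bonds and no formal charge, and the methyl group is still on it. The bromine sits on the ring double bond, at the carbon next to the methylene group. The cyano group stands on the ring carbon on the other side of the nitrogen, a stereocentre drawn as a single enantiomer.

How high is the pass between the two partners and this ring?

Energies are electronic, at B3LYP-D3(BJ)/def2-SVP; the barrier is counted from the complex of the two partners; each number in a solvent rests on single points at the gas-phase geometries and is set against the gas phase; 0.5 kcal/mol or less counts as about the same. The calculation gives a barrier of 6.3 kcal/mol in the gas phase for this step. C7 carries the bromine on both sides of the arrow. With the conductor-like model, acetonitrile leaves the barrier unchanged to the tenth of a kcal/mol; toluene leaves it unchanged to the tenth of a kcal/mol: both count as about the same as in the gas phase. C3 carries the cyano group on both sides of the arrow. With SMD, acetonitrile lowers the barrier by 0.6 kcal/mol; toluene lowers it by 0.4 kcal/mol: the second counts as about the same as in the gas phase. For acetonitrile SMD leaves the barrier 0.6 kcal/mol below the conductor-like model's, the larger of the two gaps between the models. Charges are IAO charges. The labelled atoms are N9, C3 and C4 of the ylide and C2 and C7 of the bromoalkyne as drawn, with C3-C2 and C4-C7 forming at them and C2-C7 drawn triple on the left and double on the right. Signs aside, the labelled atoms bear about as much charge at the transition state as at the reactant end of the path. In every 100 steps computed alike whose labelled atoms bear about as much charge, signs aside, at the transition state, acetonitrile in the conductor-like model lowers the barrier in 54, raises it in 13 and leaves it about the same in 33: this step belongs to the 33 with about the same barrier; in SMD acetonitrile lowers this step's barrier.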